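What sits on the reacting atoms of `C/[CH:9]=[CH:1]/[CH:7]=[CH2:6].N#C[C:3](C#N)=[CH2:4]>>C[C@H:9]1[CH:1]=[CH:7][CH2:6][C:3](C#N)(C#N)[CH2:4]1`? C9 carries a methyl group and stands at one end of the chain C9, C1, C7, C6, while C6 is a methylene end. C3 carries two cyano groups, and its double-bond partner C4 is a methylene end. Which bonds must change? C6-C3 and C9-C4 form, and the product has a six-membered ring. C7-C1 rises to a double bond, while C1-C9, C6-C7 and C3-C4 each drop to a single bond.

As drawn, from left to right, this step is a Diels-Alder reaction.

What barrier would one expect from the structures alone? The forecaster reasoned that the two cyano groups should activate the alkene strongly, and that the methyl group should activate the diene more mildly. It expected a cost from making one new bond at a quaternary centre, and it expected a further cost from bringing the diene into its s-cis form. On the energy of the whole step, the forecaster reasoned that two pi bonds should become two sigma bonds in a six-membered ring, and that the step should be strongly exothermic. It thought the cyano groups would alter that very little.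

Before any number can be trusted, its convention has to be known: energies are given in electronic energy at ωB97M-V/def2-TZVP//B3LYP-D3(BJ)/def2-SVP in the gas phase and a barrier is counted from the separated molecules, unless something else is named. The calculation then assigns the step a barrier that comes to 13.9 kcal/mol in electronic energy above the separated molecules at ωB97M-V/def2-TZVP//B3LYP-D3(BJ)/def2-SVP in the gas phase. The blind forecast of 13.0 kcal/mol for the barrier in electronic energy above the separated molecules at ωB97M-V/def2-TZVP//B3LYP-D3(BJ)/def2-SVP in the gas phase was 0.9 kcal/mol too low, which counts as a hit.

But is a bare electronic energy the quantity wanted? Adding the vibrational ground state brings a barrier that comes to 15.7 kcal/mol in electronic energy with zero-point energy above the separated molecules at ωB97M-V/def2-TZVP//B3LYP-D3(BJ)/def2-SVP in the gas phase. The enthalpy of activation is the difference in enthalpy between the saddle point and the separated molecules, the heat that must go in at constant pressure to reach the saddle point. For this step that quantity is a barrier that comes to 14.9 kcal/mol in enthalpy above the separated molecules at ωB97M-V/def2-TZVP//B3LYP-D3(BJ)/def2-SVP in the gas phase. The next question is the free energy, where the calculation has a barrier that comes to 28.3 kcal/mol in free energy (harmonic, 1 atm) above the separated molecules at ωB97M-V/def2-TZVP//B3LYP-D3(BJ)/def2-SVP in the gas phase. How much hangs on the treatment of the soft vibrations? Here the answer is a barrier that comes to 28.8 kcal/mol in free energy (low modes after Grimme, 1 atm) above the separated molecules at ωB97M-V/def2-TZVP//B3LYP-D3(BJ)/def2-SVP in the gas phase. The standard state needs checking too, and it brings a barrier that comes to 26.4 kcal/mol in free energy (harmonic, 1 M) above the separated molecules at ωB97M-V/def2-TZVP//B3LYP-D3(BJ)/def2-SVP in the gas phase. With both choices made, the step has a barrier that comes to 26.9 kcal/mol in free energy (low modes after Grimme, 1 M) above the separated molecules at ωB97M-V/def2-TZVP//B3LYP-D3(BJ)/def2-SVP in the gas phase.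

Does the electronic figure survive a change of method? Keeping the structures of the saddle point and of the minima on both sides as B3LYP-D3(BJ)/def2-SVP gave them, the barrier in electronic energy above the separated molecules in the gas phase is 7.8 kcal/mol at B3LYP-D3(BJ)/def2-SVP, 16.8 kcal/mol at B3LYP/6-31G(d), 6.9 kcal/mol at B3LYP-D3(BJ)/6-31G(d), 7.5 kcal/mol at PBE0-D3(BJ)/def2-TZVP and 13.9 kcal/mol at ωB97M-V/def2-TZVP. Each method can be held against the one that supplied the geometries. Set against B3LYP-D3(BJ)/def2-SVP, B3LYP/6-31G(d)//B3LYP-D3(BJ)/def2-SVP raises the barrier, counted from the separated molecules, by 9.0 kcal/mol; both barriers are in electronic energy in the gas phase. Set against B3LYP-D3(BJ)/def2-SVP, B3LYP-D3(BJ)/6-31G(d)//B3LYP-D3(BJ)/def2-SVP moves the barrier, counted from the separated molecules, by 0.9 kcal/mol: the two values count as about the same; both barriers are in electronic energy in the gas phase. Set against B3LYP-D3(BJ)/def2-SVP, PBE0-D3(BJ)/def2-TZVP//B3LYP-D3(BJ)/def2-SVP moves the barrier, counted from the separated molecules, by 0.3 kcal/mol: the two values count as about the same; both barriers are in electronic energy in the gas phase.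

What does a surrounding medium do? Going from the gas phase to the SMD (solvation model based on density) continuum model of toluene at B3LYP-D3(BJ)/def2-SVP, in electronic energy, moves the barrier, counted from the separated molecules, by 0.7 kcal/mol: the two values count as about the same. Going from the gas phase to a conductor-like polarizable continuum model of acetonitrile at B3LYP-D3(BJ)/def2-SVP, in electronic energy, lowers the barrier, counted from the separated molecules, by 1.9 kcal/mol. Going from the gas phase to the SMD (solvation model based on density) continuum model of acetonitrile at B3LYP-D3(BJ)/def2-SVP, in electronic energy, lowers the barrier, counted from the separated molecules, by 2.1 kcal/mol.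

Where does the step lead? The path ends with a -39.0 kcal/mol reaction energy in electronic energy between the minima at the two ends of the path at ωB97M-V/def2-TZVP//B3LYP-D3(BJ)/def2-SVP in the gas phase. The geometry method gives a -33.0 kcal/mol reaction energy in electronic energy between the minima at the two ends of the path at B3LYP-D3(BJ)/def2-SVP in the gas phase. The separate molecules give a -46.4 kcal/mol reaction energy in electronic energy between the separate, relaxed molecules of the two sides at ωB97M-V/def2-TZVP//B3LYP-D3(BJ)/def2-SVP in the gas phase. The blind forecast of -42.0 kcal/mol for the reaction energy in electronic energy between the separate, relaxed molecules of the two sides at ωB97M-V/def2-TZVP//B3LYP-D3(BJ)/def2-SVP in the gas phase was 4.4 kcal/mol too high.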